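The drawn structures come first: `c12c(n(c(Sc3c(c(OC)c(OC)c(c3)OC)Cl)n2)CCC[C:5]#[CH:8])ncnc1N.[N+:1](=[N:2]C1CCCCC1)=[N-:4]>>n1c2c(ncnc2N)n(CCC[c:5]2[cH:8][n:2]([n:1][n:4]2)C2CCCCC2)c1Sc1cc(c(c(c1Cl)OC)OC)OC`. On the left stands the substrate, a purine with an amino group on its six-membered ring and a sulfur on its five-membered ring. That sulfur carries an aryl group with a chlorine and three methoxy groups. A ring nitrogen of the purine carries a chain of three methylene groups, and the chain ends in the alkyne. C5 is the alkyne carbon bonded to the chain, and C8 is the terminal one with the hydrogen. Beside it stands the cyclohexyl azide: N2 carries the cyclohexyl ring, N1 is the central nitrogen and N4 the terminal one. On the right, C8 is bonded to N2 and C5 to N4. C8-N2 and C5-N4 are the bonds that form. The product holds a new five-membered ring, and the rest of the substrate is unchanged as drawn.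

The reaction is a cycloaddition of an azide to a terminal alkyne that gives the 1,4-triazole.

The forecaster had the drawings, the changing bonds, the method and the questions, but no number. The forecaster reasoned that the three methylene groups would leave the purine and aryl thioether portion almost no electronic influence on the reacting atoms. It expected the barrier to come mostly from the energy needed to bend the near-linear azide and the linear alkyne. The forecaster thought neither partner activated, with no strong polarising group on the alkyl azide and only a simple alkyl chain on the alkyne. The forecaster reasoned that the bare terminal carbon C8 could approach N2 closely even with the cyclohexyl group nearby. It reasoned that the alkyl chain on C5 would make approach harder and would stabilise developing positive character there. The forecaster concluded that C8-N2 would be the shorter forming bond and C5-N4 the longer.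

Now the calculation. Both geometries and energies were taken from the neural network potential OrbMol v2. The potential was fitted to ωB97M-V/def2-TZVPD. Geometries and energies both carry a correction from a small network taught on like steps at the potential's target DFT level. The zero is the two partners' complex, with gas-phase electronic energy.

How high is the step? The computation yields a barrier of 24.9 kcal/mol. The blind guess of 23.0 kcal/mol for the barrier came out 1.9 kcal/mol too low. For the whole step there is a -63.0 kcal/mol reaction energy, from the first minimum to the last. The barrier counts from one conformer and arrangement of the partners, and a lower one may exist.

A word on the bond figures: Wiberg bond orders and charges were taken from GFN2-xTB. The saddle point has C8-N2 with a bond order of 0.28 in the transition state and C5-N4 with a bond order of 0.27. In the same picture the alkyne and azide units carry C8-C5 with a bond order of 2.57, N2-N1 with a bond order of 1.45 and N1-N4 with a bond order of 2.10.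

In the product the new bonds show a C8-N2 separation of 1.35 Å at the path's product end and C5-N4 measuring 1.36 Å at the product end. As for distances at the transition state, the optimised structure has C8-N2 measuring 2.11 Å in the transition state. The forecast of 2.05 Å for C8-N2 ended up 0.06 Å too short. The other forming bond shows C5-N4 measuring 2.15 Å in the transition structure. The guess of 2.20 Å for C5-N4 lay 0.05 Å too long.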